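`C[c:7]1[n:8][n:9](-c2cccc([N+](=O)[O-])c2)[c:4](=O)[o:5]1`

A methyl group stands on C7 and a phenyl ring carrying a nitro group stands on N9 in the reaction as drawn, `C[c:7]1[n:8][n:9](-c2cccc([N+](=O)[O-])c2)[c:4](=O)[o:5]1>>C[C:7]#[N+:8][N-:9]c1cccc([N+](=O)[O-])c1.O=[C:4]=[O:5]`. As drawn, from left to right, this step is a loss of carbon dioxide from a 1,3,4-oxadiazol-2(3H)-one to a nitrile imine.

What does the reactant hold at its reacting atoms? Its five-membered ring runs C7, N8, N9, C4, O5 and back to C7. C7 is bonded to N8 and O5 in the ring, and its one substituent is the methyl group. N8 bears no substituent. N9 joins N8, C4 and a carbon of the aryl group, and the nitro group stands meta to that carbon. C4 bears a carbonyl oxygen outside the ring, and O5 links C4 to C7.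

Which bonds of the ring are lost? C7-O5 breaks and N9-C4 breaks. That parts the ring into two fragments: C4 and O5 on one side, and C7, N8 and N9 on the other. The nitrogen-nitrogen bond stays in place.

What becomes of the fragment with C4? C4 keeps O5 and the carbonyl oxygen and leaves as `O=[C:4]=[O:5]`. C4-O5 rises to a double bond, so C4 now bears two doubly bonded oxygens and nothing else.

What becomes of the other fragment? It is the open chain `C[C:7]#[N+:8][N-:9]c1cccc([N+](=O)[O-])c1`. C7-N8 is drawn there as a triple bond, and C7 now bears that triple bond and the methyl group. N8 carries a formal positive charge, and N9 carries a formal negative charge along with the aryl group.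

Barriers from the reactant at its lowest located minimum, in electronic energy, in the gas phase, on geometries optimised at B3LYP-D3(BJ)/def2-SVP. +0.5 kcal/mol: by so much this step's barrier moves from M06-2X/def2-TZVP, 58.0 kcal/mol, to ωB97M-V/def2-TZVP, 58.5 kcal/mol. In its class, 82 steps computed alike, the same change comes to +0.8 kcal/mol in the median and to between +0.5 kcal/mol and +1.4 kcal/mol in eight of ten: this step lies at the lower edge of that span. In eight of ten or more of these steps the class's median, added to the barrier at M06-2X/def2-TZVP, gave the barrier at ωB97M-V/def2-TZVP to within 0.6 kcal/mol: on a next step of the class computed alike allow for that much. For this step the sum is 58.8 kcal/mol and the barrier at ωB97M-V/def2-TZVP 58.5 kcal/mol: 0.3 kcal/mol apart, within the allowance; with nothing added the two barriers lie 0.5 kcal/mol apart; this step is one of the 82 steps counted.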